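`c1nc(C(=O)N(C[CH:9]=[CH2:7])c2cc(=O)n(c[c:4]2)-c2ncn([C@@H](C)c3cccc(C(F)(F)F)c3)c2)cs1`

C7-C4 is the one bond that has to form in `c1nc(C(=O)N(C[CH:9]=[CH2:7])c2cc(=O)n(c[c:4]2)-c2ncn([C@@H](C)c3cccc(C(F)(F)F)c3)c2)cs1>>c12N(C(c3cscn3)=O)C[CH:9][CH2:7][c:4]1cn(-c1ncn([C@@H](C)c3cccc(C(F)(F)F)c3)c1)c(c2)=O`, and no bond breaks. C7-C9 drops to a single bond. The change drawn is an attack of an aryl radical on an allyl group that closes a six-membered ring.

Now the groups around the reacting atoms. C4 is the radical carbon of the pyridone ring and carries no hydrogen. One neighbour of C4 bears the amide nitrogen, and this nitrogen holds the allyl group through its methylene carbon. The thiazole carbonyl sits on the same nitrogen. C9 is the inner alkene carbon, bonded to that methylene, and C7 is the terminal alkene carbon. In the product, C7 is a ring methylene bonded to C4, and C9 is the radical carbon. The pyridone nitrogen carries an imidazole ring, and that ring holds the stereogenic benzylic carbon with its trifluoromethyl-substituted aryl group. These groups are several bonds from C4 and C7 as drawn.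

What does the transition state look like? How far apart are C7 and C4 there, and how much has C7-C9 stretched? The computation finds C7-C4 of length 2.34 Å at the transition state, beside C7-C9 at 1.34 Å in the transition state. For reference, the alkene bond has C7-C9 measuring 1.33 Å at the reactant end of the path. The closed ring has C7-C4 measuring 1.51 Å in the path's last minimum and C7-C9 at 1.49 Å at the path's product end.

How high is the climb, and where does the step finish? For the energies: the measure is gas-phase electronic energy, from the path's first minimum. A neural network potential named OrbMol v2 produced both geometries and energies. The ring closure has a 3.2 kcal/mol barrier. The step comes out with a reaction energy of -43.2 kcal/mol from the first minimum to the last. A single initial conformer underlies the barrier. The potential approximates ωB97M-V/def2-TZVPD.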